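How high is the barrier for `N#Cc1ccc([C:9]#[C:3][CH2:6][O:5][S:1]c2ccccc2)cc1>>N#Cc1ccc([C:9](=[C:3]=[CH2:6])[S@:1](c2ccccc2)=[O:5])cc1`, and what does its transition state look like?

The forecaster's first thought was that the sulfur lone pair should act as the nucleophilic end of the system. It reasoned that the phenyl on sulfur would keep that lone pair soft and available. Hold on to that thought for a moment, and let us read the drawing together.

On the left, S1 carries a phenyl ring and is bonded to O5. O5 is bonded to the methylene carbon C6, and C6 stands on the alkyne carbon C3. The other alkyne carbon, C9, bears the aryl ring with its cyano group. On the right, S1 sits on C9 and has kept O5, while C9, C3 and C6 make up an allene. So C9-S1 forms and C6-O5 breaks. C3-C6 and O5-S1 each rise to a double bond, and C9-C3 drops to a double bond. The reacting atoms S1, O5, C6, C3 and C9 form a ring of five atoms at the transition state.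

As drawn, from left to right, this step is a [2,3]-sigmatropic rearrangement of a propargylic sulfenate to an allenyl sulfoxide.

Now back to the forecaster, who went on to the group at the receiving end. The forecaster argued that the cyano group would draw electron density out of the alkyne. It mistakenly reasoned that this should make C9 the more electrophilic terminus, though an acceptor ring on C9 makes the far alkyne carbon, C3, the more electrophilic one. The aryl ring should also stabilize partial negative character at C9 and C3 as the new bond forms. The forecaster concluded that all this should lower the barrier relative to an unsubstituted case.

Then came the geometry. The forecaster expected C6-O5 to be moderately stretched, since this cleavage should be advanced but incomplete. It expected C9-S1 to stay long, because sulfur is large and should form its bond late. The forecaster expected the transition state to sit roughly midway, because bond breaking and bond forming should both be partly developed.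

Let us now go through the calculation, one item at a time. The setting, unless another is named: electronic energy, ωB97X-D/def2-TZVP//B3LYP-D3(BJ)/def2-SVP, the gas phase, with a barrier measured from the minimum at the reactant end of the path.

Start with the two ends of the path, where the calculation has a reaction energy that comes to 0.8 kcal/mol between the minima at the two ends of the path, in electronic energy at ωB97X-D/def2-TZVP//B3LYP-D3(BJ)/def2-SVP in the gas phase. Next, consider the surrounding medium: going from the gas phase to the SMD (solvation model based on density) continuum model of acetonitrile at B3LYP-D3(BJ)/def2-SVP, in electronic energy, moves the barrier, counted from the minimum at the reactant end of the path, by 0.4 kcal/mol: the two values count as about the same. The other end of the polarity range looks like this: going from the gas phase to the SMD (solvation model based on density) continuum model of toluene at B3LYP-D3(BJ)/def2-SVP, in electronic energy, moves the barrier, counted from the minimum at the reactant end of the path, by 0.4 kcal/mol: the two values count as about the same.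

Now for the climb itself. Keeping the structures of the saddle point and of the minima on both sides as B3LYP-D3(BJ)/def2-SVP gave them, the barrier in electronic energy above the minimum at the reactant end of the path in the gas phase is 22.5 kcal/mol at B3LYP-D3(BJ)/def2-SVP, 18.6 kcal/mol at PBE0-D3(BJ)/def2-TZVP, 25.0 kcal/mol at ωB97M-V/def2-TZVP, 30.8 kcal/mol at ωB97X-D/def2-SVP and 24.3 kcal/mol at ωB97X-D/def2-TZVP. The blind forecast of 20.0 kcal/mol for the barrier in electronic energy above the minimum at the reactant end of the path at ωB97X-D/def2-TZVP//B3LYP-D3(BJ)/def2-SVP in the gas phase proved 4.3 kcal/mol too low.

Let us move to the saddle point, beginning with the bond that breaks. The carbon-oxygen bond starts with a C6-O5 distance of 1.43 Å at the reactant end of the path, and the optimised structure then has a C6-O5 distance of 2.16 Å at the transition state. The forecast of 1.95 Å for C6-O5 proved 0.21 Å too short.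

On the sulfur side, the new bond shows a C9-S1 distance of 2.45 Å, set beside a C9-S1 distance of 1.88 Å at the product end of the path. The blind forecast of 2.40 Å for C9-S1 at the transition state proved 0.05 Å too short, which counts as a hit.

Lengths are one measure, and electrons give us another. By bond order is meant the Wiberg bond order in the IAO basis, by charge the IAO charge, at B3LYP-D3(BJ)/def2-SVP. Look at the oxygen first, which carries -0.49 e on O5 at the reactant end of the path and -0.69 e on O5 at the transition state. The sulfur carries 0.39 e on S1 at the reactant end of the path and 0.75 e on S1 at the transition state.

The three bonds of the chain and the sulfur link come next, and the saddle point has a C3-C6 bond order of 1.54, a C9-C3 bond order of 2.28 and an O5-S1 bond order of 1.20. For the two bonds that are made and broken, the same structure has a C9-S1 bond order of 0.29 and a C6-O5 bond order of 0.30.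

That brings us to your second question, the look of the transition state. C9-S1 has covered 38% of the way to its product bond order, and C6-O5 has covered 68% of the way to its product bond order. Along the path C9-S1 lags behind C6-O5. On average the two forming and breaking bonds stand at 53% of their change in bond order at the transition state. The blind forecast that the transition state would be central holds: the transition state is central.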